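Let us put on the board what the forecaster could see, and what it could see nothing of. It had the two drawn molecules, the list of bonds that change, the level and the medium. It had no energy, no length and no bond order from the calculation. Partner A is `C[CH3:5]`, which bears C5 and H5, and partner B is `[H]/N=[C:2](\C)[NH2:4]`, which bears C2 and N4. The whole step, with labels, is `C[CH3:5].[H]/N=[C:2](\C)[NH2:4]>>[H]/N=[C:2](\C)[CH2:5]C.[NH3:4]`. Reading the drawing, H5 leaves C5 and ends on N4, and the amino group leaves C2 as ammonia while the ethyl carbon takes its place. C5-H5 breaks and C2-N4 breaks. C2-C5 forms and N4-H5 forms. The four reacting atoms close a ring of four atoms at the transition state.

Now the reasoning from the structures alone. The forecaster reasoned that nothing in either molecule assists the exchange. It thought the alkane carbon-hydrogen bond strong and unpolarized, and it thought that the hydrogen had no good acceptor orbital to move into. The small ring should force a bent and badly aligned hydrogen transfer, in the forecaster's view. The imine nitrogen and the methyl group on C2 were expected to help somewhat as the amino group departs, but the forecaster judged that no group could ease the cleavage at C5. It therefore expected a very high barrier above a weak complex of the two molecules. The forecaster argued that the bonds lost and the bonds won should roughly balance. From that balance it expected a symmetric saddle point, with all four bonds at about the middle of their change, and it guessed a central position. C5-H5 should then be stretched clearly beyond its normal length, and C2-C5 should be long for a bond yet already interacting.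

We turn to the optimised structures, and we start with geometry. For C5-H5 we find a C5-H5 distance of 1.10 Å at the reactant end of the path, and then a C5-H5 distance of 1.75 Å at the transition state. The forecast of 1.45 Å for C5-H5 was 0.30 Å too short. The carbon-carbon contact comes next on the board: the saddle point shows a C2-C5 distance of 2.26 Å, against a C2-C5 distance of 1.51 Å at the product end of the path. On this distance, the blind forecast of 2.05 Å for C2-C5 at the transition state was 0.21 Å too short. The other two edges of the ring complete the picture, with an N4-H5 distance of 1.11 Å and a C2-N4 distance of 1.52 Å.

How high does this structure lie? A word on conventions before we write an energy: what follows is electronic energy at M06-2X/def2-TZVP on geometries from B3LYP-D3(BJ)/def2-SVP in the gas phase wherever nothing else is named, with each barrier counted from the complex of the two partners. The climb comes out as an 87.2 kcal/mol barrier in electronic energy above the complex of the two partners at M06-2X/def2-TZVP//B3LYP-D3(BJ)/def2-SVP in the gas phase. The blind forecast of 85.0 kcal/mol for the barrier in electronic energy above the complex of the two partners at M06-2X/def2-TZVP//B3LYP-D3(BJ)/def2-SVP in the gas phase was 2.2 kcal/mol too low.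

What remains is how far each bond has come at the top. To fix the terms, by bond order is meant the Wiberg bond order in the IAO basis, by charge the IAO charge, at B3LYP-D3(BJ)/def2-SVP. For the two bonds to hydrogen, C5-H5 stands at 82% of its change in bond order at the transition state, and N4-H5 stands at 70% of its change in bond order. For the two bonds at C2, C2-C5 stands at 33% of its change in bond order, and C2-N4 stands at 27% of its change in bond order. The guess of a symmetric saddle point does not hold: the bonds to hydrogen are past the middle of their change, and those at C2 fall short of it. We can write the mean underneath: on average the four forming and breaking bonds stand at 53% of their change in bond order. As to where the saddle point sits on the path, the blind forecast that the transition state would be central holds: the saddle point is central.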